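The bonds to be made and broken, named by their atom labels, can be read straight off the drawn reaction: `C[N-:6][N+:2]#[C:3]C(F)(F)F.C/[CH:7]=[CH:1]/C=O>>C[N:6]1[N:2]=[C:3](C(F)(F)F)[C@@H:7](C)[C@@H:1]1C=O`. The step drawn here, read from left to right, is a 1,3-dipolar cycloaddition of a nitrile imine to an alkene. Two bonds form, C3-C7 and N6-C1. No bond breaks outright, and C7-C1 drops to a single bond.

The nitrile imine is `C[N-:6][N+:2]#[C:3]C(F)(F)F`. It is a chain of three atoms: N6 at one end, N2 in the middle, C3 at the other end. N6 carries the formal negative charge and a methyl group. N2 carries the formal positive charge and has no substituent. C3 is joined to N2 by a triple bond and carries the trifluoromethyl group, with no hydrogen on it.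

The alkene is `C/[CH:7]=[CH:1]/C=O`, a four-carbon aldehyde with its double bond between C7 and C1, drawn trans. C7 carries a methyl group and one hydrogen. C1 carries the formyl group and one hydrogen. The carbon-oxygen double bond of the formyl group is drawn as a double bond on both sides of the reaction.

As drawn, the carbon with the trifluoromethyl group joins the carbon with the methyl group, and the nitrogen with the methyl group joins the carbon with the formyl group.

The product, `C[N:6]1[N:2]=[C:3](C(F)(F)F)[C@@H:7](C)[C@@H:1]1C=O`, has a new ring of five atoms, N6, N2, C3, C7 and C1, and it carries no formal charges. A carbon-nitrogen double bond now lies between N2 and C3, where the triple bond stood. C7 and C1 are now stereocentres, each with its one hydrogen.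

Counted from the complex of the two partners: electronic energies, gas phase, geometries from B3LYP-D3(BJ)/def2-SVP throughout. Counted from the separated molecules this step's barrier at B3LYP/def2-SVP is 7.5 kcal/mol: the two first bind to a complex 2.2 kcal/mol below them, and it is from that complex that the climb to the saddle point starts; so the barriers here count from it. One caution: in a basis of this size each partner borrows the other's basis functions once the two are close, which lowers the complex and the transition state by a few kcal/mol against the separated molecules (basis-set superposition). From B3LYP/def2-SVP to B3LYP-D3(BJ)/def2-SVP this step's barrier goes from 9.7 kcal/mol to 7.3 kcal/mol: by -2.4 kcal/mol. The 285 steps of its class computed alike show -2.2 kcal/mol in the median for that change, eight of ten between -3.2 kcal/mol and -1.2 kcal/mol: this step lies inside that span. For a next step of this class computed alike: add the class's median to the barrier at B3LYP/def2-SVP and allow for 1.0 kcal/mol: in eight of ten or more of these steps the sum lay that near the barrier at B3LYP-D3(BJ)/def2-SVP. This step's own sum, 7.5 kcal/mol, misses its barrier at B3LYP-D3(BJ)/def2-SVP by 0.2 kcal/mol: within the allowance; taken as it is, the barrier at B3LYP/def2-SVP misses that at B3LYP-D3(BJ)/def2-SVP by 2.4 kcal/mol; this step is one of the 285 steps counted.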